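`O=[N+]([O-])c1ccc([C:1]#[N+:7][O-:6])cc1.C[C:9]1=[CH:4]C1`

Five atoms make up the ring in which the bonds change: C1, N7 and O6 of `O=[N+]([O-])c1ccc([C:1]#[N+:7][O-:6])cc1`, and C9 and C4 of `C[C:9]1=[CH:4]C1`. The molecule that supplies C1 is a benzene ring with two groups para to each other: a nitro group and a nitrile oxide unit, attached through C1. In that unit N7 carries a formal positive charge and O6, at the end of the chain, a formal negative charge. The partner is a cyclopropene, a ring of three carbons: C9, C4 and a methylene carbon. C9 bears a methyl group and C4 a single hydrogen. Two new bonds form in the reaction: C1-C9 joins the aryl-bearing carbon to the methyl-bearing ring carbon, and O6-C4 joins the terminal oxygen to the ring carbon that bears the hydrogen. In the same step, C1-N7 drops to a double bond and C9-C4 drops to a single bond. The product, `C[C@@:9]12C[C@@H:4]1[O:6][N:7]=[C:1]2c1ccc([N+](=O)[O-])cc1`, is bicyclic: a five-membered ring of C1, N7, O6, C4 and C9 shares the edge between C9 and C4 with the three-membered ring, which is still present as drawn. The aryl group stays on C1, with its nitro group still para to C1. The methyl group stays on C9, whose four neighbours are now that methyl carbon, the methylene carbon, C4 and C1. C4 keeps its hydrogen and is bonded to O6, C9 and the methylene carbon. The methylene carbon bridges C9 and C4, both of which are drawn as stereocentres in the product.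

A card of this reaction's class is counted over 54 reactions that we have computed ourselves, each with a path that joins its two ends; each is, as drawn, a 1,3-dipolar cycloaddition of a nitrile oxide to an alkene; all of them pair a nitrile oxide with a cyclopropene. Energies are electronic energies at ωB97M-V/def2-TZVP//B3LYP-D3(BJ)/def2-SVP in the gas phase; a barrier counts from the separated molecules. From 8.6 kcal/mol to 12.7 kcal/mol run the middle eight tenths of the card's barriers; the median of all is 9.7 kcal/mol. How far such an estimate carries, the members show: left out in turn and given the median of the others, they are missed by 1.4 kcal/mol on the mean; for 70% of them the estimate lies within two kcal/mol. Left out in its turn, this reaction is given 9.7 kcal/mol. The barrier from the calculation itself is 12.4 kcal/mol. Against the card's middle eight tenths this barrier lies inside the span. At 2.7 kcal/mol too low, the estimate's miss is larger than the card's mean error of 1.4 kcal/mol. At the saddle point, C1-C9: between 2.26 Å and 2.31 Å in eight of ten of the card's reactions, 2.28 Å by the card's estimate, 2.32 Å in the calculation; O6-C4: between 2.35 Å and 2.52 Å in eight of ten of the card's reactions, 2.43 Å by the card's estimate, 2.32 Å in the calculation. The saddle point is early, judged by how far the bond changes have come.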